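`C[C:1]#[N+:9][C-:7](Cl)[C:8](C)=[O:4]>>C[c:1]1[n:9][c:7](Cl)[c:8](C)[o:4]1`

`C[C:1]#[N+:9][C-:7](C)[C:8](C)=[O:4]>>C[c:1]1[n:9][c:7](C)[c:8](C)[o:4]1`

The two reactions shown share their class: either one, taken from left to right as drawn, is a ring closure of a C-acyl nitrile ylide to an oxazole.

In both the chloro member and the methyl member, the left-hand side is an open chain in which C1 is bonded to N9, N9 to C7, C7 to C8 and C8 to O4, with a formal positive charge on N9 and a formal negative charge on C7. The right-hand side of each is an uncharged oxazole, a five-membered ring of O4, C1, N9, C7 and C8. The bond that the right-hand side has and the left-hand side lacks is C1-O4, which closes the ring; no bond between two labelled atoms is gone. C1-N9, drawn triple on the left-hand side, C8-O4, drawn double there, and C7-C8, drawn single there, all stand as ring bonds on the right-hand side. The one changed group sits on C7 on both sides: a chlorine atom in the chloro member, a methyl group in the methyl member. C7 is an end of C7-C8 and stands next to C1 and O4 by one atom each: N9 lies between C7 and C1, and C8 between C7 and O4.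

The four reaction energies are electronic energies, computed for the gas phase; two reaction energies within 1.0 kcal/mol of each other are too close to call; otherwise the more negative one is named as the lower; at neither level is a structure relaxed again: reactants and products stand as optimised at B3LYP-D3(BJ)/def2-SVP; either member's reaction energy is a difference between the reactant and the product, each at its lowest located minimum: right-hand side less left-hand side.

The chloro member's reaction energy at B3LYP/def2-SVP amounts to -42.9 kcal/mol, the methyl member's to -44.1 kcal/mol; the two differ by 1.2 kcal/mol, with the methyl member the lower.

For the reaction energy at B3LYP-D3(BJ)/def2-SVP the calculation returns -42.9 kcal/mol for the chloro member and -44.0 kcal/mol for the methyl member; the methyl member's reaction energy is the lower of the two, by 1.1 kcal/mol.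

Subtracting the chloro member's reaction energy from the methyl member's gives the energy of a formal exchange: the methyl member's reaction forwards, the chloro member's backwards.

Between B3LYP/def2-SVP and B3LYP-D3(BJ)/def2-SVP the shifts in reaction energy are 0.0 kcal/mol for the chloro member, +0.1 kcal/mol for the methyl member; the difference reads -1.2 kcal/mol at B3LYP/def2-SVP and -1.1 kcal/mol at B3LYP-D3(BJ)/def2-SVP and so changes by 0.1 kcal/mol.

From 41 reactions of this class 40 pairs were formed and counted: signs aside, the median is 0.6 kcal/mol for a reaction energy's shift and 0.5 kcal/mol for a difference's change, and 0.7 kcal/mol bounds the change in eight pairs out of ten; ranking is possible at B3LYP/def2-SVP for 26 pairs: at B3LYP-D3(BJ)/def2-SVP the ranking comes out the same in 25, opposite in none, too close to call in 1; this pair was itself counted for the class.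

If a further pair from the class is to be judged, estimate the difference at B3LYP-D3(BJ)/def2-SVP by the one at B3LYP/def2-SVP; eight times out of ten the two lie within 0.7 kcal/mol; of the 26 ranked pairs the ranking survives in 25; one reaction energy alone shifts by 0.6 kcal/mol in the median, more than the 0.5 kcal/mol of a difference but short of double; the counts compare one setting with the other and give no verdict on either level.

The rule, applied to this pair, misses by 0.1 kcal/mol, within the 0.7 kcal/mol allowed; the methyl member stays the lower member, at B3LYP/def2-SVP and at B3LYP-D3(BJ)/def2-SVP.

How often such an estimate holds was counted on some computed cases of the class; for further cases it may hold less often.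

With the geometries unchanged, a better level, ωB97M-V/def2-TZVP, gives reaction energies of -51.3 kcal/mol for the chloro member and -52.3 kcal/mol for the methyl member.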